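`CC(=O)OC[n:9]1[n:4][c:2](-c2ccccc2)[o:6][c:1]1=O`

A phenyl group sits on C2, an acetoxymethyl group sits on N9, and C1 carries a carbonyl oxygen. Is that all the drawing commits to? Here is what it shows: `CC(=O)OC[n:9]1[n:4][c:2](-c2ccccc2)[o:6][c:1]1=O>>CC(=O)OC[N-:9][N+:4]#[C:2]c1ccccc1.O=[C:1]=[O:6]`.

As drawn, from left to right, this step is a loss of carbon dioxide from a 1,3,4-oxadiazol-2(3H)-one to a nitrile imine.

The reactant holds a five-membered ring. N9 is joined to N4 and C1, while O6 is joined to C2 and C1. As drawn, two bonds break: C2-O6 and N9-C1. C1 and O6 leave as carbon dioxide, C1-O6 gains double-bond character, and C2-N4 becomes a triple bond. N9, N4 and C2 stay in one chain that keeps both the phenyl group and the acetoxymethyl group. The formal negative charge of that chain is drawn on N9, the positive one on N4.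

What could one foresee from this alone? The forecaster reasoned that the phenyl group would stabilise developing positive character on C2. The forecaster mistakenly judged that the acetoxymethyl group would slightly disfavour negative charge building on N9, whereas this group withdraws electrons and tends to stabilise such a charge. The forecaster inferred from these two premises what the barrier would be. The forecaster assumed that the products would lie much above the reactant, and it concluded that the transition state should sit late. The forecaster thought C2-O6 the weaker bond. It reasoned that lone-pair delocalisation into the carbonyl would reinforce N9-C1. N9-C1 should then lag and release only once C2-O6 was largely gone. The path was expected to run in two stages, with loss of C2-O6 and then of N9-C1.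

None of this counts until it is tested, and the terms of the test come next: unless something else is named, an energy here is an electronic energy at B3LYP-D3(BJ)/def2-SVP in the gas phase, and a barrier is counted from the minimum at the reactant end of the path. Charges are IAO charges and bond orders are Wiberg bond orders in the IAO basis.

Where do C2-O6 and N9-C1 stand on the climb? 2% into the stretch of the path in which the bonds change, the electronic energy at B3LYP-D3(BJ)/def2-SVP in the gas phase stands at 13.8 kcal/mol above the minimum at the reactant end of the path; C2-O6 is 1.50 Å long (bond order 0.94), N9-C1 is 1.39 Å long (1.08).

Where on the path is the summit? The transition state lies at 52% of the stretch of the path in which the bonds change. The blind forecast that the transition state would be late holds: judged by how far the bond changes have come, the transition state is late.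

And how high is that summit? The calculation finds a barrier in electronic energy above the minimum at the reactant end of the path at B3LYP-D3(BJ)/def2-SVP in the gas phase that comes to 51.3 kcal/mol. Beside it stands a barrier in electronic energy above the minimum at the reactant end of the path at ωB97M-V/def2-TZVP//B3LYP-D3(BJ)/def2-SVP in the gas phase that comes to 56.7 kcal/mol. On the height: the blind forecast of 38.0 kcal/mol for the barrier in electronic energy above the minimum at the reactant end of the path at B3LYP-D3(BJ)/def2-SVP in the gas phase came out 13.3 kcal/mol too low.

Do the two bonds change together, or does one go first? C2-O6 is half changed at 26% of the stretch of the path in which the bonds change, and N9-C1 is half changed at 57% of that stretch. At the summit, C2-O6 is further along than N9-C1 at the transition state. The blind forecast that C2-O6 would change before N9-C1 along the path holds: along the path N9-C1 lags behind C2-O6. For the shape of the path, the forecast that the path would run in two stages does not hold: the path has a single stage.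

And further on, what is left of C2-O6 and N9-C1? 76% into the stretch of the path in which the bonds change, the electronic energy at B3LYP-D3(BJ)/def2-SVP in the gas phase stands at 48.8 kcal/mol above the minimum at the reactant end of the path; C2-O6 is 2.75 Å long (bond order 0.03), N9-C1 is 1.91 Å long (0.35).

The point at 76% of that stretch is not the path's end: its energy stands 10.5 kcal/mol above the minimum at the product end of the path. The calculation gives a 38.3 kcal/mol reaction energy in electronic energy between the minima at the two ends of the path at B3LYP-D3(BJ)/def2-SVP in the gas phase.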